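I start from the drawing, and this is the step: `COc1ccc([C:6]#[N+:7][N-:2]/[CH:9]=[N:8]/C)cc1>>COc1ccc(-[c:6]2[n:8](C)[cH:9][n:2][n:7]2)cc1`.

C6 carries an aryl ring with a methoxy group para to the attachment point. C6 is drawn with a triple bond to N7. N7 bears the formal positive charge and N2 the formal negative charge. N2 is joined to C9, which carries one hydrogen and a double bond to N8. N8 carries a methyl group. So the chain runs C6, N7, N2, C9, N8, and its two ends are the atoms that must meet. C6-N8 forms. That is the one new bond as drawn. C6-N7 drops from a triple to a double bond, N2-C9 gains double-bond character, and C9-N8 drops to a single bond. The product holds a five-membered ring of three nitrogens and two carbons, with the aryl ring and the methyl group on neighbouring ring atoms.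

As drawn, from left to right, this step is a ring closure of an N-imidoyl nitrile imine to a 4H-1,2,4-triazole.

Two things are open. How high is the barrier to this step? And how many numbers does one saddle point carry, once I leave bare electronic energy behind? I settle the convention now. What follows is electronic energy at ωB97M-V/def2-TZVP on geometries from B3LYP-D3(BJ)/def2-SVP in the gas phase wherever nothing else is named, with each barrier counted from the minimum at the reactant end of the path.

My starting number is a 5.0 kcal/mol barrier in electronic energy above the minimum at the reactant end of the path at ωB97M-V/def2-TZVP//B3LYP-D3(BJ)/def2-SVP in the gas phase. I add the vibrations at their zero point. That takes me to a 4.5 kcal/mol barrier in electronic energy with zero-point energy above the minimum at the reactant end of the path at ωB97M-V/def2-TZVP//B3LYP-D3(BJ)/def2-SVP in the gas phase.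

The enthalpy of activation is the heat content of the saddle point minus that of the reactant minimum, with the zero-point and thermal energy of the molecule included. For this saddle point I write down a 4.0 kcal/mol barrier in enthalpy above the minimum at the reactant end of the path at ωB97M-V/def2-TZVP//B3LYP-D3(BJ)/def2-SVP in the gas phase.

Now I go to free energy. Here I write down a 5.3 kcal/mol barrier in free energy (harmonic, 1 atm) above the minimum at the reactant end of the path at ωB97M-V/def2-TZVP//B3LYP-D3(BJ)/def2-SVP in the gas phase. I keep the kind of energy and replace the treatment of the low modes. That leaves me with a 5.1 kcal/mol barrier in free energy (low modes after Grimme, 1 atm) above the minimum at the reactant end of the path at ωB97M-V/def2-TZVP//B3LYP-D3(BJ)/def2-SVP in the gas phase.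

The standard state is the last thing I move. With harmonic modes I reach a 5.3 kcal/mol barrier in free energy (harmonic, 1 M) above the minimum at the reactant end of the path at ωB97M-V/def2-TZVP//B3LYP-D3(BJ)/def2-SVP in the gas phase. The other treatment gives a 5.1 kcal/mol barrier in free energy (low modes after Grimme, 1 M) above the minimum at the reactant end of the path at ωB97M-V/def2-TZVP//B3LYP-D3(BJ)/def2-SVP in the gas phase.

Where does the step lead? I note a reaction energy in electronic energy between the minima at the two ends of the path at ωB97M-V/def2-TZVP//B3LYP-D3(BJ)/def2-SVP in the gas phase that comes to -60.0 kcal/mol. I also note a reaction energy in electronic energy between the minima at the two ends of the path at B3LYP-D3(BJ)/def2-SVP in the gas phase that comes to -51.7 kcal/mol.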